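`C=[C:6]([N:7]=[C:1](C)C)[C:2](=C)O`

Two bonds carry this step: C2-N7 forms and C2-C6 breaks. In the starting material `C=[C:6]([N:7]=[C:1](C)C)[C:2](=C)O` the carbon C6 holds three things: a terminal methylene, the imine nitrogen N7, and C2, the carbon that bears the hydroxyl group and a methylene of its own. N7 is double-bonded to C1, the carbon with the two methyl groups. In the product `C=[C-:6][N+:7](=[C:1](C)C)[C:2](=C)O` the whole hydroxyvinyl group has moved from C6 across to its neighbour N7. As drawn, N7 then has three carbon partners and a formal positive charge, and C6 is left with a formal negative charge and just two partners, the methylene and N7. The neutral molecule has turned into a species with separated charges on adjacent atoms.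

The saddle point and the minima on both sides of it were optimised at B3LYP-D3(BJ)/def2-SVP, and the other levels are single points on those structures. What does it cost to push a carbon group from carbon to nitrogen in this way? And how does the answer depend on the level that is asked?

A word on conventions comes before any energy: unless something else is named, an energy here is an electronic energy at B3LYP-D3(BJ)/def2-SVP in the gas phase, and a barrier is counted from the minimum at the reactant end of the path.

The shifts come before the barriers themselves. The dispersion correction is taken up at the start, and the calculation shows that at B3LYP-D3(BJ)/def2-SVP, in electronic energy, the D3(BJ) dispersion term moves the barrier, counted from the minimum at the reactant end of the path, by 0.0 kcal/mol, which counts as about the same. Next comes the step to another functional and another basis set at once: in electronic energy in the gas phase, the change from B3LYP-D3(BJ)/def2-SVP to ωB97M-V/def2-TZVP//B3LYP-D3(BJ)/def2-SVP raises the barrier, counted from the minimum at the reactant end of the path, by 7.1 kcal/mol.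

Now the barriers, in that order of levels: with the saddle point and the minima on both sides kept as optimised at B3LYP-D3(BJ)/def2-SVP, the barrier in electronic energy above the minimum at the reactant end of the path in the gas phase comes to 82.1 kcal/mol at B3LYP-D3(BJ)/def2-SVP, 82.1 kcal/mol at B3LYP/def2-SVP and 89.3 kcal/mol at ωB97M-V/def2-TZVP.

What about the energy of the charge-separated product against the starting material? At the geometry's own level the computed result is a reaction energy of 54.4 kcal/mol in electronic energy between the minima at the two ends of the path at B3LYP-D3(BJ)/def2-SVP in the gas phase. With the dispersion term left out one finds a reaction energy of 55.2 kcal/mol in electronic energy between the minima at the two ends of the path at B3LYP/def2-SVP//B3LYP-D3(BJ)/def2-SVP in the gas phase. The third level returns a reaction energy of 57.6 kcal/mol in electronic energy between the minima at the two ends of the path at ωB97M-V/def2-TZVP//B3LYP-D3(BJ)/def2-SVP in the gas phase.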